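Student: What has to happen in `Cl[CH2:4][C:9]([CH:2]=[N+:8]=[N-:3])=[O:6]>>[N:3]#[N:8].Cl[CH2:4][CH:2]=[C:9]=[O:6]`, and how high is the barrier?

Tutor: One bond has to be made and two broken: C4-C2 forms, while C4-C9 and C2-N8 break. The step drawn here, read from left to right, is a Wolff rearrangement. The reactant `[N-:3]=[N+:8]=[CH:2][C:9](=[O:6])[CH2:4]Cl` is a diazo ketone. Its carbonyl carbon C9 carries O6 and two carbon neighbours, C4 and C2. C4 is a methylene carbon bearing the chlorine. C2 bears one hydrogen and the diazo group, with N8 as its inner nitrogen, formally positive, and N3 as the terminal one, formally negative. Loss of C2-N8 releases N8 and N3 as dinitrogen, `[N:3]#[N:8]`, in which N8-N3 is a triple bond. The other product is the ketene `[O:6]=[C:9]=[CH:2][CH2:4]Cl`: C2 now holds the chloromethyl group through the new bond to C4, and C9-C2 rises to a double bond.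

Electronic energies in the gas phase, barriers from the reactant at its lowest located minimum; both levels on geometries from B3LYP-D3(BJ)/def2-SVP. This step's barrier is 48.7 kcal/mol at B3LYP/def2-SVP and 49.0 kcal/mol at B3LYP-D3(BJ)/def2-SVP: it moves by +0.3 kcal/mol. The class's own record, 107 steps computed alike: a median move of 0.0 kcal/mol, eight of ten from -0.8 kcal/mol to +0.7 kcal/mol: this step lies inside that span. The class's median move is small, 0.0 kcal/mol, so it is the allowance that counts; what carries over to a next step computed alike is the barrier at B3LYP/def2-SVP plus the class's median, with an allowance of 0.8 kcal/mol, as an estimate of the barrier at B3LYP-D3(BJ)/def2-SVP: of the steps counted, eight of ten or more bear that out. Taken as it is, this step's barrier at B3LYP/def2-SVP misses the one at B3LYP-D3(BJ)/def2-SVP by 0.3 kcal/mol; adding the median gives 48.7 kcal/mol and leaves 0.3 kcal/mol: within the allowance. This step is itself among the 107 steps counted. B3LYP-D3(BJ)/def2-SVP puts this step's barrier too high: on the same geometries ωB97M-V/def2-TZVP gives 38.0 kcal/mol.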